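How high is the barrier when the amide in this molecule turns over? The drawing supplies the parts: `c1c([N+]([O-])=O)s[c:6]([C:7](=[O:2])[NH:3][c:5]2c3ncccc3cc[cH:1]2)[cH:8]1`. The motion is a rotation around the bond from carbon to nitrogen of an N-aryl amide. The moving bond joins the carbonyl carbon C7 to the amide nitrogen N3. C7 carries O2 and, through C6, a thiophene ring; C8 is the ring carbon beside C6, the sulfur stands on the other side of C6, and a nitro group sits on the carbon beyond the sulfur. N3 carries H3 and C5, a carbon of the benzene ring of a quinoline. One neighbour of C5 is C1, which bears hydrogen; the other is the fusion carbon, which holds the quinoline nitrogen. The amide unit stands between two aromatic ring systems, each hung on a single bond of its own: C7-C6 on one side, N3-C5 on the other. A neural network potential named OrbMol v2 gave the coordinates and energies. The drawing leaves several things open. Which group stands on the side of O2 before and after the turn? What angles does the amide pass through at the top? Does the moving bond stretch there, and does N3 stay flat or fold into a pyramid? Do the rings stay still, or does either turn along with the amide? Does the finish lie at the energy of the start?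

The side of O2 is held by C5 at the outset and by H3 at the finish. At the top the dihedral angle O2-C7-N3-H3 comes to 67°; it is about 175° at the outset and about 20° at the finish. The torsion angle O2-C7-N3-C5 reads -64° at the top, against about 0° at the outset and about -160° at the finish. At the top both groups on N3 lean toward O2, one on each face of the carbonyl plane. At the outset C7-N3 is 1.36 Å, at the top 1.44 Å, at the finish 1.37 Å. The total of the bond angles around N3 goes from 360° at the outset to about 340° at the top and to 360° at the finish. OrbMol v2 imitates ωB97M-V/def2-TZVPD. At the outset the twist about N3-C5 (zero when flat) is about 0°, at the top about 35°, at the finish about 25°. A turn about C7-C6 comes with the motion. The tilt about C7-C6, counted from flat, reads about 0° at the top, against about 10° at the outset and about 40° at the finish.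

Gas-phase electronic energy is meant, counted from the starting minimum. The motion crosses a 14.1 kcal/mol barrier. A single starting conformer stands behind the barrier. The step ends 6.4 kcal/mol above its start. The same top gives a barrier of 7.7 kcal/mol for the way back. Only one of the two ways over the top was calculated.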